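`CC(=O)OC[C@:2]1(C(F)(F)F)[CH2:6][C:5](=O)[O:7]1>>CC(=O)OC[C:2](C(F)(F)F)=[O:7].O=[C:5]=[CH2:6]`

`O=[C:5]1[CH2:6][C@@:2](c2ccoc2)(C(F)(F)F)[O:7]1>>O=[C:5]=[CH2:6].FC(F)(F)[C:2](c1ccoc1)=[O:7]`

One class holds both reactions shown: taken from left to right as drawn, either one is a [2+2] cycloreversion of a beta-lactone to a ketene and a carbonyl compound.

Both reactions have one molecule on the left-hand side and two on the right-hand side, and each left-hand molecule contains a four-membered lactone ring. The ring atoms, in sequence, are C2, C6, C5 and O7; C5 carries the carbonyl oxygen, C6 is a methylene carbon, and C2 carries a trifluoromethyl group and one other group. On the right-hand side stand ketene, made up of C5, C6 and the carbonyl oxygen, and a trifluoromethyl ketone, with C2 as its carbonyl carbon and O7 as its carbonyl oxygen. The ring bonds C6-C2 and O7-C5 are gone from the right-hand side. C6-C5 rises to a double bond, and C2-O7 rises to a double bond. The acetoxymethyl member is the reaction drawn first, the 3-furyl member the one drawn second. The group that is changed is the other group on C2: acetoxymethyl in the acetoxymethyl member, 3-furyl in the 3-furyl member. On the left-hand side this group sits directly on C2, an atom whose bonds change. On the right-hand side it sits on that same atom, the carbonyl carbon of the ketone, and the ketene holds no part of it.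

A difference of 1.0 kcal/mol or less is too close to call; above that, the lower reaction energy is the more negative or less positive one; the same structures, optimised at B3LYP-D3(BJ)/def2-SVP, are used for both kinds of energy, and the harmonic frequencies come from that level; either member's reaction energy is a difference between the separate, relaxed molecules of the two sides: right-hand side less left-hand side; neither the level nor the medium changes: each number is a reaction energy at B3LYP-D3(BJ)/def2-SVP in the gas phase; each free energy is that of ideal gases at 1 atm and 298.15 K; two product molecules have more free motion than the one reactant had, and only the free energy counts that gain of entropy. The reaction energies in electronic energy are 36.4 kcal/mol (the acetoxymethyl member) and 29.3 kcal/mol (the 3-furyl member): the 3-furyl member is lower in reaction energy by 7.1 kcal/mol. In free energy the acetoxymethyl member shows a reaction energy of 18.5 kcal/mol, the 3-furyl member one of 11.9 kcal/mol, so that the 3-furyl member lies 6.6 kcal/mol lower. Subtracting the acetoxymethyl member's reaction energy from the 3-furyl member's gives the energy of a formal exchange: the 3-furyl member's reaction forwards, the acetoxymethyl member's backwards. The step from electronic energy to free energy changes the reaction energy of the acetoxymethyl member by -17.9 kcal/mol and that of the 3-furyl member by -17.4 kcal/mol; the difference reads -7.1 kcal/mol in electronic energy and -6.6 kcal/mol in free energy and so changes by 0.5 kcal/mol. From 138 reactions of this class 170 pairs were formed and counted: the median sizes are 17.6 kcal/mol for the shift of a reaction energy and 0.6 kcal/mol for the change of a difference; in eight pairs out of ten the change stays at 1.1 kcal/mol or less; for the 136 pairs that can be ranked in electronic energy, the ranking in free energy is the same in 124, reversed in none and too close to call in 12; this pair was itself counted. If a further pair from the class is to be judged, take the difference in free energy to be its value in electronic energy: within 1.1 kcal/mol of that value eight times out of ten; of the 136 ranked pairs the ranking survives in 124; one reaction energy alone shifts by 17.6 kcal/mol in the median, at least double the 0.6 kcal/mol of a difference; the 1.1 kcal/mol reflects how the differences scatter, not how accurate the harmonic treatment is. Held against that rule, this pair's difference changes by 0.5 kcal/mol, within the rule's 1.1 kcal/mol; the ranking is the same both times: the 3-furyl member lies lower in electronic energy and in free energy.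

How often such an estimate holds was counted on some computed cases of the class; for further cases it may hold less often.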